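`COC(=O)[CH:2]=[N+:3]=[N-:8].CC[C:7]#[C:9]C`

Start with the ring of five atoms in which the bonds change: C2, N3, N8, C7 and C9. Three of them belong to one molecule and two to the other, and you can read that off the reaction as drawn: `COC(=O)[CH:2]=[N+:3]=[N-:8].CC[C:7]#[C:9]C>>CC[C:7]1=[C:9](C)[C@@H:2](C(=O)OC)[N:3]=[N:8]1`. As drawn, from left to right, this step is a 1,3-dipolar cycloaddition of a diazo compound to an alkyne.

Take the left-hand molecule first, `COC(=O)[CH:2]=[N+:3]=[N-:8]`, and walk along its chain. C2 carries the ester group and one hydrogen. C2 is joined to N3, which bears the formal positive charge, and the terminal N8 bears the formal negative charge. Now turn to the other molecule, `C[C:9]#[C:7]CC`. You will see that C7 and C9 share a triple bond, with an ethyl group on C7 and a methyl group on C9.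

Next, compare the two sides of the arrow. Two bonds form, C2-C9 and N8-C7, and you can see that they close the ring. On the right you have `CC[C:7]1=[C:9](C)[C@@H:2](C(=O)OC)[N:3]=[N:8]1`. There C2-N3 drops to a single bond, and C9-C7 is drawn as a double bond. C2 still carries its hydrogen and its ester group, and neither N3 nor N8 bears a formal charge on that side.

All of that you can read from the drawing. The energies and the bond orders along the way have to come from the calculation, so you need two conventions for them. The setting, unless another is named: electronic energy, B3LYP-D3(BJ)/def2-SVP, the gas phase, with a barrier measured from the complex of the two partners. The bond orders are of Wiberg's kind, in the IAO basis.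

Now follow the path. Keep your eye on two pairs of atoms, C2 with C9 and N8 with C7. Once 24% of the stretch of the path in which the bonds change lies behind, the electronic energy at B3LYP-D3(BJ)/def2-SVP in the gas phase has come to 23.9 kcal/mol above the complex of the two partners; C2-C9 measures 2.40 Å (bond order 0.18), N8-C7 measures 2.30 Å (0.19).

Where does the transition state lie? The transition state is reached at 34% of the stretch of the path in which the bonds change. And how high does it stand? The climb comes out as a 25.1 kcal/mol barrier in electronic energy above the complex of the two partners at B3LYP-D3(BJ)/def2-SVP in the gas phase. Beside it stands a 27.1 kcal/mol barrier in electronic energy above the complex of the two partners at ωB97M-V/def2-TZVP//B3LYP-D3(BJ)/def2-SVP in the gas phase.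

How far have the bond changes come at that point? Judged by how far the bond changes have come at the transition state, 28% on average (under 40% early, over 60% late), the transition state is early; the per cent of the stretch says where it lies on the way, which is another measure. Along the path the bonds change in one stage.

Beyond the transition state, look again at C2-C9 and N8-C7. Once 97% of the stretch of the path in which the bonds change lies behind, the electronic energy at B3LYP-D3(BJ)/def2-SVP in the gas phase has come to 22.5 kcal/mol below the complex of the two partners; C2-C9 measures 1.58 Å (bond order 0.95), N8-C7 measures 1.57 Å (0.97). The point at 97% of that stretch is not the path's end: its energy stands 12.3 kcal/mol above the minimum at the product end of the path. The calculation gives a -34.8 kcal/mol reaction energy in electronic energy between the minima at the two ends of the path at B3LYP-D3(BJ)/def2-SVP in the gas phase.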